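I begin with the bonds of this step, an aryl iodide beside a copper complex: `COC(=O)CN1C(C)=Nc2cc[c:2]([I:4])cc2[C@@H]1c1ccccc1.[Cu:3]<-1(<-[n]2ccccc2-c2cccc[n]12)[N:1]1CCCC1=O>>[Cu:3]<-1(<-[n]2c(-c3[n]1cccc3)cccc2)([I:4])([c:2]1cc2c(N=C(C)N(CC(=O)OC)[C@H]2c2ccccc2)cc1)[N:1]1CCCC1=O`. As the drawing has it, Cu3-C2 and Cu3-I4 form, and C2-I4 breaks. The step is the cleavage of an aryl-halogen bond at a neutral copper complex, an oxidative addition. I read the drawing with care. An arrow in the drawing is a bond whose two electrons come from the ligand. The neural network potential OrbMol v2 gave both geometries and energies. The two drawn molecules form one complex at the start. What sits on Cu3? In the starting complex Cu3 holds bipyridine and a deprotonated pyrrolidinone. N1 is the ring nitrogen beside the carbonyl group. C2 is a ring carbon of the fused aryl group, and I4 sits on it. The fused ring system also carries a phenyl group, a methyl group and an ester side chain. At the start the aryl halide lies beside the complex and is not bound to Cu3, so the barrier holds its whole approach.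

The forecaster saw the structures, the type of step, the method and a remark on the start, and no number. The forecaster took Cu3 for a filled-shell, low-valent centre, and judged that the amide nitrogen N1 pushed electrons toward the carbon-iodine antibonding orbital, though the lactam carbonyl held back some of that charge. It read the aryl iodide as roughly neutral in electronic demand, with nothing ortho to C2 in the way of approach. It pictured a concerted saddle point with Cu3 sliding onto the C2-I4 bond, which meant bending what it mistook for a nearly linear arrangement at the metal (Cu3 is three-coordinate in the drawn starting complex) and giving up the resting contact between arene and complex. With no stabilisation for a polar saddle point in the gas phase, and a bound minimum as the start, it judged the barrier substantial. It saw the product as a crowded copper species, uphill as copper resists becoming high-valent, with the aryl, amide and iodide bonds paying back much of the cost. It reasoned that an uphill step pointed to a late saddle point, with the new bond to carbon almost formed and the old bond well stretched.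

Now I turn to the calculated path. All three points were computed with paired spins, as a singlet. OrbMol v2 approximates ωB97M-V/def2-TZVPD, and a small network taught at this level on similar steps corrected its electronic energies. The electronic energies hold no zero-point energy. Barriers are counted from the starting minimum, in gas-phase electronic energy. I find a saddle point 15.5 kcal/mol above the start. The start is one located arrangement of the partners, in one conformer, which need not be the lowest. For the barrier the guess came to 26.0 kcal/mol, 10.5 kcal/mol too high. Next comes the end of the step. Counted from the start, the final form is 10.4 kcal/mol higher. The forecast of 10.0 kcal/mol for end minus start lay 0.4 kcal/mol too low.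

I go on to the geometry. How far has Cu3 come onto the ring carbon? At the top of the barrier Cu3-C2 is 2.05 Å, in the final form 1.91 Å. The forecast of 1.98 Å for Cu3-C2 in the transition state was 0.07 Å too short. How far has the old bond stretched? In the starting form C2-I4 is 2.08 Å, at the top of the barrier 2.41 Å, in the final form 3.02 Å. The forecast of 2.42 Å for C2-I4 at the saddle ended up 0.01 Å too long. And the iodine on copper? At the top of the barrier Cu3-I4 is 2.54 Å, in the final form 2.49 Å. I check the amide nitrogen too. Cu3-N1 is 1.98 Å at the top of the barrier and 1.91 Å in the final form. Last, I read the angles at the metal. The angle C2-Cu3-I4 runs from 62° at the top of the barrier to 86° in the final form. The angle N1-Cu3-C2 goes from 98° at the top of the barrier to 86° in the final form. One nitrogen of the chelating ligand is held only loosely by copper once this step has ended.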